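`C[C:9]#[N+:6][O-:5].CC[C:8](C(=O)OC)=[CH2:1]`

Notes to self on what "the barrier" of this cycloaddition means. The ring in which everything happens has five atoms: C9, N6 and O5 from `CC#[N+][O-]`, and C8 and C1 from `C=C(CC)C(=O)OC`. In `C[C:9]#[N+:6][O-:5]` the carbon C9 carries a methyl group and is drawn with a triple bond to N6, which bears the formal positive charge; O5 bears the negative one. In `CC[C:8](C(=O)OC)=[CH2:1]` the alkene carbon C8 carries both the ethyl group and the ester group, and C1 is the plain methylene end. The whole step is `C[C:9]#[N+:6][O-:5].CC[C:8](C(=O)OC)=[CH2:1]>>CC[C@@:8]1(C(=O)OC)[C:9](C)=[N:6][O:5][CH2:1]1`.

Reading the product `CC[C@@:8]1(C(=O)OC)[C:9](C)=[N:6][O:5][CH2:1]1`: two bonds form. C9-C8 forms, which joins the methyl-bearing carbon to the alkene carbon with two substituents, and O5-C1 forms at the methylene end. C8-C1 drops to a single bond. C9-N6 goes from the drawn triple bond to a double bond. C8 ends up with four carbon neighbours and is a stereocentre. At the saddle point the ester carbonyl group is s-trans to the reacting C8-C1 double bond.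

Questions to keep open while reading on. How high is the saddle point above the two free molecules? And how does that one quantity move when the same geometries are given to another level, or placed in a continuum solvent?

Convention before any energy: the level is ωB97M-V/def2-TZVP//B3LYP-D3(BJ)/def2-SVP in the gas phase and the energies are given in electronic energy, unless something else is named; a barrier is counted from the separated molecules. For this step the calculation gives a barrier of 11.3 kcal/mol in electronic energy above the separated molecules at ωB97M-V/def2-TZVP//B3LYP-D3(BJ)/def2-SVP in the gas phase.

That is one way of quoting the one saddle point. Side by side: with the saddle point and the minima on both sides kept as optimised at B3LYP-D3(BJ)/def2-SVP, the barrier in electronic energy above the separated molecules in the gas phase comes to 7.1 kcal/mol at B3LYP-D3(BJ)/def2-SVP, 10.3 kcal/mol at B3LYP-D3(BJ)/def2-TZVP, 12.2 kcal/mol at ωB97X-D/6-311+G(d,p), 10.7 kcal/mol at ωB97X-D/def2-SVP and 11.3 kcal/mol at ωB97M-V/def2-TZVP.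

Next, each shift against the level of the geometry itself. Set against B3LYP-D3(BJ)/def2-SVP, B3LYP-D3(BJ)/def2-TZVP//B3LYP-D3(BJ)/def2-SVP raises the barrier, counted from the separated molecules, by 3.2 kcal/mol, both in electronic energy in the gas phase. Changing the functional and keeping the basis set, set against B3LYP-D3(BJ)/def2-SVP, ωB97X-D/def2-SVP//B3LYP-D3(BJ)/def2-SVP raises the barrier, counted from the separated molecules, by 3.6 kcal/mol, both in electronic energy in the gas phase. For the third comparison, set against B3LYP-D3(BJ)/def2-SVP, ωB97X-D/6-311+G(d,p)//B3LYP-D3(BJ)/def2-SVP raises the barrier, counted from the separated molecules, by 5.1 kcal/mol, both in electronic energy in the gas phase.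

Finally the medium, with two solvents and two continuum models for each. For toluene, going from the gas phase to a conductor-like polarizable continuum model of toluene at B3LYP-D3(BJ)/def2-SVP, in electronic energy, raises the barrier, counted from the separated molecules, by 1.4 kcal/mol. With the other model, going from the gas phase to the SMD (solvation model based on density) continuum model of toluene at B3LYP-D3(BJ)/def2-SVP, in electronic energy, raises the barrier, counted from the separated molecules, by 2.1 kcal/mol. For acetonitrile, going from the gas phase to a conductor-like polarizable continuum model of acetonitrile at B3LYP-D3(BJ)/def2-SVP, in electronic energy, raises the barrier, counted from the separated molecules, by 2.6 kcal/mol. And again with the other model, going from the gas phase to the SMD (solvation model based on density) continuum model of acetonitrile at B3LYP-D3(BJ)/def2-SVP, in electronic energy, raises the barrier, counted from the separated molecules, by 2.4 kcal/mol.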